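Let us begin with what is drawn on the board: `c1c2O[C@H](C)[C@@H]([OH:3])[C@@H](c2cc(c1)[N+](=O)[O-])N1C(CCC1)=O.C(C)(C)[C:4](=O)[n+:6]1ccc(N2CCCC2)cc1.O=C(C)[O-:1]>>[O:3]([C:4](=O)C(C)C)[C@@H]1[C@@H](C)Oc2ccc([N+](=O)[O-])cc2[C@H]1N1C(=O)CCC1.C(C)(=O)[OH:1].[n:6]1ccc(N2CCCC2)cc1`. On the left we have the substrate, whose O3 carries H3. Beside it stands the isobutyryl pyrrolidinopyridinium, where C4 is bonded to the ring nitrogen N6 and N6 bears the formal positive charge. The acetate brings a formal negative charge on O1. On the right we see the ester with O3 bonded to C4, acetic acid with the former H3 on O1, and the neutral pyridine with its pyrrolidine ring. O3-C4 forms and H3-O1 forms, while C4-N6 breaks and O3-H3 breaks. As drawn, the step is an acyl transfer from an acyl pyridinium ion to an alcohol, with a carboxylate taking the proton.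

How high should this step be, and how long should the two bonds at C4 be at its saddle point? The forecaster was shown the drawings, the bonds that change, the method and what was asked, but no number. The forecaster expected the reactants to lie together as a tightly bound ion pair, so some of that attraction would have to be reorganised on the climb. The forecaster reasoned that the pyrrolidinyl group would make C4 less electrophilic than in a simple acyl pyridinium, but it reasoned that the neutral pyridine would be a very good leaving group. Acetate should make O3 alkoxide-like as the proton shifts, and the attack on C4 should be strongly assisted. In the gas phase, charge annihilation should help the process as well. The forecaster expected some cost from the isopropyl group beside C4 and from the lactam-bearing ring carbon, and it expected further cost from pyramidalising C4. The forecaster reasoned that the strong base and the excellent electrophile would keep the barrier down. In the forecaster's view C4 would be close to tetrahedral at the saddle point, with O3 substantially bound and N6 partly departed. Both partial bonds at C4 should be much longer than normal single bonds and should stop short of dissociation.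

Let us turn to the calculation. The source of the energies and structures is OrbMol v2, a neural network potential. The potential stands in for ωB97M-V with def2-TZVPD. A small network taught on like steps at the potential's target DFT level adjusted the electronic energies and left the geometries unchanged. The zero is the minimum at the start of the path, in gas-phase electronic energy; in that minimum the molecules lie together as a single complex.

The energy balance of the step comes to a -4.6 kcal/mol reaction energy between the path's two minima, the products staying together as one complex. The climb comes out as an activation barrier of 9.5 kcal/mol. The blind forecast of 9.0 kcal/mol for the barrier came out 0.5 kcal/mol too low. Only one starting arrangement and conformer of the partners was followed.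

Now we look at the proton. For H3 on its old partner we read an O3-H3 distance of 1.01 Å at the reactant end, then an O3-H3 distance of 1.44 Å at the saddle point. On its new partner the computation shows H3-O1 at 1.06 Å in the transition state, then an H3-O1 distance of 0.98 Å at the product end of the path. Bond orders are of Wiberg's kind, taken from GFN2-xTB. Around H3 we find O3-H3 with a bond order of 0.18 at the saddle and H3-O1 with a bond order of 0.66. The saddle point around C4 shows C4-N6 with a bond order of 0.82 and O3-C4 with a bond order of 0.36.

Let us write the lengths at C4 beside those bond orders. For the leaving nitrogen we begin with a C4-N6 length of 1.47 Å at the reactant end, and next comes a C4-N6 distance of 1.53 Å at the saddle. The forecast of 1.75 Å for C4-N6 lay 0.22 Å too long. That leaves the new bond to O3. On the board we put an O3-C4 distance of 1.37 Å at the path's end, and beside it an O3-C4 distance of 1.93 Å in the transition structure. The forecast of 1.70 Å for O3-C4 came out 0.23 Å too short. Zero-point energy is not part of the electronic energies, while a hydrogen moves in this step. At the end of this path the pyridine has left the carbon; a shallow tetrahedral adduct on the way is not ruled out at the reference level.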